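`Cl[C:8]#[N+:6][O-:2].C[C:9](C)=[CH:7]C=O`

Notes to self on one change: the group on C7.

Both reactions start from the same dipole, `[O-:2][N+:6]#[C:8]Cl`, with chlorine on C8 and the atoms running C8, N6, O2. The partner is a trisubstituted alkene: C9 carries two methyl groups, and C7 carries one hydrogen plus the group that varies. In the formyl member the partner is `CC(C)=CC=O`; in the chloro member it is `CC(C)=CCl`. The whole step, drawn for the formyl member: `Cl[C:8]#[N+:6][O-:2].C[C:9](C)=[CH:7]C=O>>C[C:9]1(C)[C:8](Cl)=[N:6][O:2][C@H:7]1C=O`. Two bonds form, C8-C9 and O2-C7, and each product is a five-membered ring, `C[C:9]1(C)[C:8](Cl)=[N:6][O:2][C@H:7]1C=O` on the formyl side and `C[C:9]1(C)[C:8](Cl)=[N:6][O:2][C@H:7]1Cl` on the chloro side. The varied group stands directly on an atom that gains a bond, right next to C9, which gains the other one. The dipole and the two methyl groups are common to both members.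

Now the forecast from the structures alone. The forecaster thought that this nitrile oxide would respond to whichever perturbation of the alkene was stronger. It reasoned that a formyl group conjugated to the double bond would pull the empty orbital of the alkene down sharply and polarise the bond. It expected a large orbital coefficient at C9, the carbon that C8 would reach. It reasoned that chlorine would hardly move either frontier orbital, and that its lone pairs would add repulsion at C7, the carbon that O2 would approach. The forecaster concluded that the activation by the formyl group would outweigh its loss of conjugation. It expected the formyl member to have the lower barrier and guessed a size for the gap between the two.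

Barriers are counted from the separated molecules; unless something else is named they are given in electronic energy, in the gas phase, at ωB97M-V/def2-TZVP//B3LYP-D3(BJ)/def2-SVP. The blind forecast that the formyl member would have the lower barrier holds: the barrier in electronic energy above the separated molecules at ωB97M-V/def2-TZVP//B3LYP-D3(BJ)/def2-SVP in the gas phase for the formyl member, 10.2 kcal/mol, is lower than that for the chloro member, 12.9 kcal/mol. On the gap itself, the blind forecast of 2.5 kcal/mol for the gap by which the formyl member would lie below the other, both barriers taken in electronic energy above the separated molecules at ωB97M-V/def2-TZVP//B3LYP-D3(BJ)/def2-SVP in the gas phase, came out 0.2 kcal/mol too small, which counts as a hit. Going from the formyl member to the chloro member, the barrier in electronic energy above the separated molecules at ωB97M-V/def2-TZVP//B3LYP-D3(BJ)/def2-SVP in the gas phase of the chloro member lies 2.7 kcal/mol above that of the formyl member.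

Now the transition states. In both, the reacting atoms form a ring of five atoms, and the formyl member's is s-cis. For the bonds, by bond order is meant the Wiberg bond order in the IAO basis, at B3LYP-D3(BJ)/def2-SVP. The varied group sits on C7. The bond to ask about now is O2-C7, with C8-C9 as its partner at the neighbouring carbon. The formyl member's saddle point has lengths of 2.22 Å for C8-C9 and 2.43 Å for O2-C7 at the transition state of the formyl member. The chloro member's has lengths of 2.25 Å for C8-C9 and 2.43 Å for O2-C7 at the transition state of the chloro member. Side by side, the two members are about the same in the O2-C7 distance, the share of its change in bond order that C8-C9 has made and the share of its change in bond order that O2-C7 has made, all at the transition state. As for where the saddle point sits on the path, the transition state is early in both members.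

Next question: where does the step end? In the calculation, the reaction energy in electronic energy between the separate, relaxed molecules of the two sides at ωB97M-V/def2-TZVP//B3LYP-D3(BJ)/def2-SVP in the gas phase for the formyl member, -56.4 kcal/mol, is higher than that for the chloro member, -61.0 kcal/mol.

Last check, the two barriers once more: the barrier in electronic energy above the separated molecules at B3LYP-D3(BJ)/def2-SVP in the gas phase for the formyl member, 4.5 kcal/mol, is lower than that for the chloro member, 7.1 kcal/mol.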